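On the board we have the reactant side as drawn: an open chain in which two neighbouring carbon-nitrogen double bonds sit side by side, each carbon carrying a methyl group, one nitrogen bearing hydrogen and the other an acetyl group. The whole step is `[H]/[N:1]=[C:3](C)/[C:7](C)=[N:9]\[C:4](=O)[CH3:2]>>C[C:7]1([N:9]=[C:4]=O)[NH:1][C:3]1(C)[CH3:2]`. The product is a three-membered ring with an isocyanate group on it. C2-C3 forms, C7-N1 forms, C2-C4 breaks.

Atom by atom, the IAO charge, at B3LYP-D3(BJ)/def2-SVP, in e at the reactant end of the path, then at the transition state, then at the product end: C2 -0.44, -0.54, -0.38; C4 0.46, 0.51, 0.51; N9 -0.26, -0.29, -0.32; C7 0.18, 0.27, 0.22; N1 -0.41, -0.54, -0.44; C3 0.16, 0.16, 0.12. C2 is the methyl carbon of the acetyl group, bonded to the carbonyl carbon in the reactant, and N1 is the imine nitrogen that carries the hydrogen; at the transition state C2 is more negative than at the reactant end of the path, by 0.10 e, and than at the product end, by 0.16 e; at the transition state N1 is more negative than at the reactant end of the path, by 0.13 e, and than at the product end, by 0.10 e. Taken together, the labelled atoms bear more charge, whatever its sign, at the transition state than at either end of the path.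

The Wiberg bond orders (IAO basis, at B3LYP-D3(BJ)/def2-SVP) of the bonds that change, again at the reactant end of the path, the transition state and the product end: C2-C3 0.00, 0.53, 1.01; C7-N1 0.02, 0.24, 0.96; C2-C4 0.98, 0.31, 0.00; C4-N9 1.07, 1.41, 1.96; C7-N9 1.86, 1.50, 0.97; C3-N1 1.92, 1.39, 0.94. C2-C4 joins the acetyl methyl group to its carbonyl carbon, and C7-N1 is the bond that closes the three-membered ring in the drawing; at the transition state C2-C4, which breaks, has gone through 69% of its change in bond order, the most among the bonds that form or break, and C7-N1, which forms, through 23%, the least. Over the bonds that form or break (C2-C3, C7-N1 and C2-C4), and not over those that only change their order, the synchronicity at the transition state comes to 0.74; at 1 all of them would have gone through the same share of their change in bond order. We keep our eyes on the methyl carbon C2, held between two carbons, and on the ring nitrogen N1. Reactant end of the path, transition state, product end: in that order, the sum of the Wiberg orders of the changing bonds that end at one atom: C2 (C2-C3 and C2-C4): 0.98, 0.84, 1.01, the transition state's the lowest of the three; N1 (C7-N1 and C3-N1): 1.94, 1.63, 1.90, the transition state's the lowest of the three. Where a labelled atom with two or more changing bonds is more negative at the transition state than at either end of the path, the sum of these bonds' orders is lowest at the transition state, by 0.10 or more against both ends, in 95 of every 100 such atoms in the steps computed for this set as this one was, neither lowest nor highest by that much in 5, and highest in 0; C2 belongs to the 95 with the lowest sum at the transition state; N1 belongs to the 95 with the lowest sum at the transition state. For the methyl group travelling from the carbonyl carbon to the imine carbon while the ring closes, the calculation gives a barrier of 88.3 kcal/mol in electronic energy above the minimum at the reactant end of the path at ωB97M-V/def2-TZVP//B3LYP-D3(BJ)/def2-SVP in the gas phase.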